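`CC(C)/[CH:3]=[S+:9]/[O-:7].c1cc([CH:2]=[CH2:8])cs1`

In the first reactant the carbon C3 carries an isopropyl group and one hydrogen, and S9 stands between C3 and the oxygen O7. In the second reactant the carbon C2 carries a thiophene ring, while C8 is an unsubstituted methylene end. Drawn as one change, the reaction is `CC(C)/[CH:3]=[S+:9]/[O-:7].c1cc([CH:2]=[CH2:8])cs1>>CC(C)[C@@H:3]1[S:9][O:7][C@H:2](c2ccsc2)[CH2:8]1`. The step drawn here, read from left to right, is a 1,3-dipolar cycloaddition of a sulfine (a thiocarbonyl oxide) to an alkene. The new bonds are C3-C8 and O7-C2. C3-S9 drops to a single bond, and so does C8-C2. The product is a five-membered ring that contains one sulfur and one oxygen.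

From the structures the alkene would count as electron-rich and conjugated, and the carbon end of the sulfine would count as the more electrophilic terminus. The forecaster judged this pairing reasonably matched. For the overall energy, the forecaster reasoned that two new sigma bonds would replace one carbon-carbon pi bond and the weak pi character of the dipole. The sulfine was thought to be a fairly unstable and polarised species. The forecaster assumed that conjugation of the alkene with the thiophene would be lost. The forecaster expected a clearly exothermic step.

Barriers are counted from the separated molecules; unless something else is named they are given in electronic energy, in the gas phase, at ωB97M-V/def2-TZVP//B3LYP-D3(BJ)/def2-SVP. The saddle point stands at a barrier in electronic energy above the separated molecules at ωB97M-V/def2-TZVP//B3LYP-D3(BJ)/def2-SVP in the gas phase that comes to 14.4 kcal/mol. The blind forecast of 16.0 kcal/mol for the barrier in electronic energy above the separated molecules at ωB97M-V/def2-TZVP//B3LYP-D3(BJ)/def2-SVP in the gas phase lies 1.6 kcal/mol over the calculated value and counts as a hit.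

This electronic figure is the start of a series. Zero-point energy is the vibrational energy that a molecule keeps even at absolute zero. Once that term enters, the calculation has a barrier in electronic energy with zero-point energy above the separated molecules at ωB97M-V/def2-TZVP//B3LYP-D3(BJ)/def2-SVP in the gas phase that comes to 15.9 kcal/mol. Enthalpy comes next, with a barrier in enthalpy above the separated molecules at ωB97M-V/def2-TZVP//B3LYP-D3(BJ)/def2-SVP in the gas phase that comes to 15.3 kcal/mol. Free energy then enters as a barrier in free energy (harmonic, 1 atm) above the separated molecules at ωB97M-V/def2-TZVP//B3LYP-D3(BJ)/def2-SVP in the gas phase that comes to 29.4 kcal/mol. The standard state is a further choice, which leads to a barrier in free energy (harmonic, 1 M) above the separated molecules at ωB97M-V/def2-TZVP//B3LYP-D3(BJ)/def2-SVP in the gas phase that comes to 27.5 kcal/mol. The treatment of low modes is the remaining choice, and it yields a barrier in free energy (low modes after Grimme, 1 M) above the separated molecules at ωB97M-V/def2-TZVP//B3LYP-D3(BJ)/def2-SVP in the gas phase that comes to 28.3 kcal/mol.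

The geometries can stay as they are while the method of the energy changes. The barrier in electronic energy above the separated molecules in the gas phase, always with the saddle point and the minima on both sides as optimised at B3LYP-D3(BJ)/def2-SVP, comes to 3.0 kcal/mol at B3LYP-D3(BJ)/def2-SVP, 13.7 kcal/mol at M06-2X/def2-TZVP, 9.7 kcal/mol at PBE0-D3(BJ)/def2-TZVP, 9.1 kcal/mol at ωB97X-D/def2-SVP and 14.4 kcal/mol at ωB97M-V/def2-TZVP.

Continuum models of the surroundings come last. Going from the gas phase to the SMD (solvation model based on density) continuum model of acetonitrile at B3LYP-D3(BJ)/def2-SVP, in electronic energy, moves the barrier, counted from the separated molecules, by 0.3 kcal/mol, which counts as about the same, and going from the gas phase to the SMD (solvation model based on density) continuum model of toluene at B3LYP-D3(BJ)/def2-SVP, in electronic energy, moves the barrier, counted from the separated molecules, by 0.9 kcal/mol, which counts as about the same.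

There remains the place where the step leads. The path closes on a reaction energy in electronic energy between the minima at the two ends of the path at ωB97M-V/def2-TZVP//B3LYP-D3(BJ)/def2-SVP in the gas phase that comes to -26.5 kcal/mol. The calculation also has a reaction energy in electronic energy between the separate, relaxed molecules of the two sides at ωB97M-V/def2-TZVP//B3LYP-D3(BJ)/def2-SVP in the gas phase that comes to -35.2 kcal/mol. The blind forecast of -26.0 kcal/mol for the reaction energy in electronic energy between the separate, relaxed molecules of the two sides at ωB97M-V/def2-TZVP//B3LYP-D3(BJ)/def2-SVP in the gas phase lies 9.2 kcal/mol over the calculated value.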